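Student: How high is the barrier of this step, and what does its transition state look like: `COC(=O)Oc1ccccc1-[n:1]1[n:2][n:9][c:5](C)[n:8]1>>COC(=O)Oc1ccccc1[N-:1][N+:8]#[C:5]C.[N:2]#[N:9]`?

Tutor: On seeing the two sides, the forecaster thought the five-membered ring would split apart in one motion, with two ring bonds breaking at once. The step drawn here, read from left to right, is a loss of dinitrogen from a 2-substituted tetrazole to a nitrile imine.

Let us read the left side slowly. The five ring atoms run N1, N2, N9, C5, N8 and back to N1. N1 carries the benzene ring, and that benzene ring bears a methyl carbonate group on the neighbouring carbon. C5 carries a methyl group and stands between N9 and N8. Now look at the right side. N2 and N9 have left as dinitrogen. N1 bears a formal negative charge, N8 bears a formal positive charge, and N8 is drawn with a triple bond to C5. So two ring bonds must break, C5-N9 and N1-N2.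

What should that cost? The forecaster reasoned that a stabilised ring would give way to a reactive dipole, so the step should cost energy on the electronic surface. It argued that this should hold even with dinitrogen as a very good leaving fragment. The aryl group on N1 should delocalise the negative charge developing there. The ortho carbonate oxygen should help that same charge through inductive withdrawal. The methyl on C5 should mildly stabilise the other end of the dipole. The forecaster expected these effects to trim the barrier only slightly. The forecaster concluded with one figure for the barrier on those lines.

And the geometry? The forecaster pictured both breaking bonds stretched well past their ring values but not yet severed. It mistook the carbon-nitrogen bond for the weaker of the two, though a nitrogen-nitrogen bond of this kind is generally the weaker, and so reasoned that C5-N9 should be longer than N1-N2 at the transition state. The forecaster guessed a length for each of them. The forecaster judged the asynchrony small and the stretch large, so the transition state should be central.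

Now we can go to the calculation, and we need its terms before anything else: energies are given in electronic energy at ωB97M-V/def2-TZVP//B3LYP-D3(BJ)/def2-SVP in the gas phase and a barrier is counted from the reactant at its lowest located minimum, unless something else is named.

Take the height of the climb first. The climb to the transition state comes out as a barrier that comes to 44.5 kcal/mol above the reactant at its lowest located minimum, in electronic energy at ωB97M-V/def2-TZVP//B3LYP-D3(BJ)/def2-SVP in the gas phase. The blind forecast of 37.0 kcal/mol for the barrier in electronic energy above the reactant at its lowest located minimum at ωB97M-V/def2-TZVP//B3LYP-D3(BJ)/def2-SVP in the gas phase was 7.5 kcal/mol too low. The step as a whole carries a reaction energy that comes to 20.2 kcal/mol between the separate, relaxed molecules of the two sides, in electronic energy at ωB97M-V/def2-TZVP//B3LYP-D3(BJ)/def2-SVP in the gas phase.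

Now the two ring bonds that break, beginning with the carbon-nitrogen bond. The optimised structures have C5-N9 at 1.36 Å at the reactant end of the path and C5-N9 at 1.76 Å at the transition state. The forecast of 2.10 Å for C5-N9 was 0.34 Å too long.

Turn next to the nitrogen-nitrogen bond. Here the calculation shows N1-N2 at 1.33 Å at the reactant end of the path and N1-N2 at 2.17 Å at the transition state. The forecast of 1.95 Å for N1-N2 was 0.22 Å too short.

Lengths are one way of looking at the bonds. Next come bond orders and charges, and here the bond orders are of Wiberg's kind, in the IAO basis and the charges are IAO charges, at B3LYP-D3(BJ)/def2-SVP. For two of the ring bonds that stay in place through the step, the calculation shows C5-N8 with a bond order of 1.91 at the transition state and N2-N9 with a bond order of 2.49. Among the atoms, take the nitrogen that keeps the aryl group, with a charge of 0.15 e on N1 at the reactant end of the path and a charge of -0.18 e on N1 at the transition state. For one of the nitrogen atoms that leave, the computed values are a charge of -0.21 e on N9 at the reactant end of the path and a charge of -0.06 e on N9 at the transition state.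

That leaves your second question: how far have the breaking bonds come? The transition state has C5-N9 with a bond order of 0.55 and N1-N2 with a bond order of 0.32. C5-N9 has made 59% of its change in bond order, and N1-N2 has made 75% of its change in bond order. Along the path N1-N2 changes before C5-N9, and the path has a single stage. The two breaking bonds have made 67% of their change in bond order on average at the transition state. The blind forecast that the transition state would be central does not hold: the transition state is late.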